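`CC(=O)[CH:2]=[N+:1]=[N-:8].CC(C)[C:5]#[CH:4]>>CC(=O)[C@H:2]1[N:1]=[N:8][C:5](C(C)C)=[CH:4]1`

`[CH2:2]=[N+:1]=[N-:8].CC(C)[C:5]#[CH:4]>>CC(C)[C:5]1=[CH:4][CH2:2][N:1]=[N:8]1`

One class holds both reactions shown: taken from left to right as drawn, either one is a 1,3-dipolar cycloaddition of a diazo compound to an alkyne.

The acetyl member carries an acetyl group on C2, and the hydrogen member carries a hydrogen atom in that place. On the left-hand side of each reaction stand two molecules: the diazo compound, with the chain C2, N1, N8, and the same alkyne, whose triple bond lies between C4 and C5 and whose C5 bears an isopropyl group. The diazo compound is drawn with a positive charge on N1 and a negative charge on N8. On the right-hand side of each stands one molecule, a five-membered ring of C2, N1, N8, C5 and C4. The right-hand side has two bonds that the left-hand side lacks, C2-C4 and N8-C5, and these close the ring. No bond is gone outright. C2-N1 drops to a single bond, C4-C5 drops to a double bond, and the formal charges on N1 and N8 are gone. The changed group sits directly on C2, an atom whose bonds change, on both sides of the reaction. In the acetyl member the carbonyl carbon is bonded to C2 in the diazo compound and again in the ring, where C2 also carries one hydrogen atom; in the hydrogen member C2 carries two hydrogen atoms on both sides.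

What is compared throughout is the reaction energy at B3LYP-D3(BJ)/def2-SVP in the gas phase; neither kind of energy has structures of its own: structures and harmonic frequencies are those of B3LYP-D3(BJ)/def2-SVP; one definition serves both members: right-hand side less left-hand side, taken between the separate, relaxed molecules of the two sides; lower means further towards the negative; at 1.0 kcal/mol or less apart, two reaction energies are too close to call; in the free energies the temperature is 298.15 K and each molecule is an ideal gas at 1 atm; both reactions join two molecules into one; the entropy lost with the free motion of two molecules enters only the free energy, with a plus sign.

In electronic energy the acetyl member shows a reaction energy of -47.6 kcal/mol, the hydrogen member one of -56.1 kcal/mol, so that the hydrogen member lies 8.5 kcal/mol lower.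

The acetyl member's reaction energy in free energy amounts to -30.2 kcal/mol, the hydrogen member's to -38.4 kcal/mol: a difference of 8.2 kcal/mol, and the hydrogen member lies lower.

The hydrogen member's reaction energy less the acetyl member's equals the energy of an exchange on paper, in which the hydrogen member's reaction runs forwards and the acetyl member's backwards.

The step from electronic energy to free energy changes the reaction energy of the acetyl member by +17.4 kcal/mol and that of the hydrogen member by +17.7 kcal/mol: the difference goes from -8.5 kcal/mol to -8.2 kcal/mol, a change of 0.3 kcal/mol.

For 329 pairs from 315 reactions of the class, by size, reaction energies shift by 17.5 kcal/mol in the median and differences change by 0.5 kcal/mol; eight in ten differences change by no more than 1.3 kcal/mol; of 261 pairs with a lower member in electronic energy, that member is still the lower in free energy in 231, the other one in none, and the call is too close in 30; this pair was itself counted.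

In the case of one more pair from this class, take the difference in free energy to be its value in electronic energy: within 1.3 kcal/mol of that value eight times out of ten; the ranking is kept in 231 of 261 ranked pairs; for a single reaction energy the median shift is 17.5 kcal/mol, two times the difference's 0.5 kcal/mol or more; what is measured is the change of the kind of energy, not the error of the harmonic treatment.

Held against that rule, this pair's difference changes by 0.3 kcal/mol, within the rule's 1.3 kcal/mol; the ranking is the same both times: the hydrogen member lies lower in electronic energy and in free energy.

How often such an estimate holds was counted on some computed cases of the class; for further cases it may hold less often.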